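Two bonds have to be made and none broken outright in `C/[N+:2]([CH2-:3])=[CH:4]/C#N.CC(C)(C)[C:6]#[CH:9]>>CC(C)(C)[C:6]1=[CH:9][C@H:4](C#N)[N:2](C)[CH2:3]1`: C4-C9 and C3-C6. As drawn, from left to right, this step is a 1,3-dipolar cycloaddition of an azomethine ylide to an alkyne. In the ylide, N2 carries a methyl group and a formal positive charge. It is singly bonded to C3, a methylene end with a formal negative charge, and doubly bonded to C4, which bears one hydrogen and a cyano group. The alkyne is terminal: C6 bears a tert-butyl group and C9 bears one hydrogen. The new bond C3-C6 joins the methylene end to the carbon with the tert-butyl group, and the new bond C4-C9 joins the carbon with the cyano group to the carbon with the hydrogen. C9-C6 drops to a double bond. The double bond between N2 and C4 becomes a single bond, and the product has formal charges on neither N2 nor C3. N2, C3, C6, C9 and C4 make up a five-membered ring in the product, where C4 is a stereocentre drawn in one configuration. Every structure stays as optimised in the gas phase; a solvent model changes the energy alone; the level is B3LYP-D3(BJ)/def2-SVP throughout, and the kind of energy is electronic; barriers are heights above the separated molecules. For this step the calculation gives a barrier of 2.6 kcal/mol in the gas phase and of 5.5 kcal/mol in a conductor-like polarizable continuum model of acetonitrile: a change of +2.9 kcal/mol. With 142 steps of this class counted, the median shift of the barrier is +2.6 kcal/mol; eight of ten lie between +1.8 kcal/mol and +3.2 kcal/mol; this step, itself counted, lies within that span. For a further step that belongs to this class, the estimate of the barrier in the conductor-like model of acetonitrile is the value in the gas phase plus 2.6 kcal/mol, in most cases within 0.8 kcal/mol, the farthest that the span runs from its median; the margin tells how well the one medium's barrier can stand in for the other's, nothing on the continuum model's accuracy. Carried out on this step, the rule gives 2.6 kcal/mol plus 2.6 kcal/mol, that is 5.2 kcal/mol; the calculation in the conductor-like model of acetonitrile gives 5.5 kcal/mol, so that 0.3 kcal/mol lies between the two, inside the margin; without the 2.6 kcal/mol of the rule the gap is 2.9 kcal/mol.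

How often such an estimate holds was counted on some computed cases of the class; for further cases it may hold less often.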